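`CO[B:3](OC)[C@@H:2]1[CH:8]=[CH:6][CH:9]=[C:7]1C#N`

A dimethoxyboryl group and one hydrogen sit on the ring carbon C2 of the reactant, and a cyano group sits on its ring neighbour C7, in the step `CO[B:3](OC)[C@@H:2]1[CH:8]=[CH:6][CH:9]=[C:7]1C#N>>CO[B:3](OC)[C@:7]1(C#N)[CH:2]=[CH:8][CH:6]=[CH:9]1`. The step drawn here, read from left to right, is a [1,5]-sigmatropic shift of a boryl group around a cyclopentadiene ring. The reactant `CO[B:3](OC)[C@@H:2]1[CH:8]=[CH:6][CH:9]=[C:7]1C#N` is a five-membered carbon ring with two double bonds, C6-C8 and C7-C9, and C2 is its one saturated carbon. B3, the boron atom, bears two methoxy groups and has C2 as its one carbon neighbour. B3-C2 breaks and B3-C7 forms in the same step, and the boryl group passes to the adjacent ring carbon. C7-C9 drops to a single bond and C6-C8 drops to a single bond; C2-C8 rises to a double bond and C9-C6 rises to a double bond. The product `CO[B:3](OC)[C:7]1(C#N)[CH:2]=[CH:8][CH:6]=[CH:9]1` has C7 as its saturated ring carbon, bearing the boryl group and the cyano group, and C2 now bears hydrogen alone beyond its ring bonds. Electronic energies in the gas phase, barriers from the reactant at its lowest located minimum; both levels on geometries from B3LYP-D3(BJ)/def2-SVP. At B3LYP-D3(BJ)/def2-SVP this step's barrier is 18.9 kcal/mol, at B3LYP-D3(BJ)/def2-TZVP 20.5 kcal/mol: a move by +1.6 kcal/mol. Its class, 61 steps computed alike, has a median of +0.7 kcal/mol for that change, with eight of ten from +0.3 kcal/mol to +1.1 kcal/mol: this step lies over the upper end of that span. The barrier at B3LYP-D3(BJ)/def2-SVP with the class's median added came within 0.4 kcal/mol of the barrier at B3LYP-D3(BJ)/def2-TZVP in eight of ten or more of these steps: allow for as much on a next step of the class. Two distances for this step: 1.6 kcal/mol between its barriers at B3LYP-D3(BJ)/def2-SVP and at B3LYP-D3(BJ)/def2-TZVP as they stand, 0.9 kcal/mol once the median is added (19.6 kcal/mol): the latter is outside the allowance. This step does not belong to the 61 steps counted.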